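Start with what the forecaster could see, and what it could not. It had the two structures, `CN[C@H:6]([C:1]#[N:4])CO` and `[C-]#[N+][C@H](CO)NC`, the bonds that change, and the method to be used. It had none of the numbers that you are about to meet.

What do the drawings tell you? C6 carries a methylamino group, a hydroxymethyl group and the cyano group. In the reactant C6 is joined to the cyano carbon C1. In the product it is joined to N4. So C6-C1 breaks and C6-N4 forms, and the three reacting atoms make a ring of three at the transition state.

How did the forecaster go on from there? The forecaster pictured C6 sliding round the cyano group and sitting side-on to it, with both partial bonds expected to be stretched. It reasoned that the cyano fragment would take up negative charge and that C6 would become cation-like. The lone pair of the methylamino nitrogen should then help C6 to bear that charge, and the forecaster thought that the hydroxymethyl group would do little. For an unassisted shift of this kind the forecaster expected a high barrier, and it expected the amino group to trim it. The forecaster assumed that the bridged arrangement would be almost symmetric, so it guessed the forming bond to be slightly shorter than the breaking one. The forecaster judged that such a balanced bridge would make the transition state central.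

Now the calculation. Where do the three atoms stand at the saddle point? It places C6-N4 at 2.30 Å and C6-C1 at 2.20 Å at the transition state. For comparison, the ends of the path have C6-C1 measuring 1.48 Å at the reactant end of the path and C6-N4 measuring 1.44 Å at the product end of the path.

A word on terms: by bond order is meant the Wiberg bond order in the IAO basis, by charge the IAO charge, at B3LYP-D3(BJ)/def2-SVP. The calculation gives C6-C1 with a bond order of 0.28 at the transition state and C6-N4 with a bond order of 0.19. What of the charges? On the migrating carbon the calculation finds a charge of -0.04 e on C6 at the reactant end of the path and then a charge of 0.11 e on C6 at the transition state. The cyano group at the transition state carries a charge of -0.25 e on C1 and a charge of -0.34 e on N4.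

How high is the climb? A note on the energies: what follows is electronic energy at ωB97M-V/def2-TZVP on geometries from B3LYP-D3(BJ)/def2-SVP in the gas phase wherever nothing else is named, with each barrier counted from the minimum at the reactant end of the path. The calculation gives a barrier of 46.6 kcal/mol in electronic energy above the minimum at the reactant end of the path at ωB97M-V/def2-TZVP//B3LYP-D3(BJ)/def2-SVP in the gas phase.

Now take the guesses one at a time. On the energy, the blind forecast of 52.0 kcal/mol for the barrier in electronic energy above the minimum at the reactant end of the path at ωB97M-V/def2-TZVP//B3LYP-D3(BJ)/def2-SVP in the gas phase came out 5.4 kcal/mol too high. On the forming bond, the blind forecast of 1.90 Å for C6-N4 at the transition state came out 0.40 Å too short. On the breaking bond, the forecast of 1.95 Å for C6-C1 came out 0.25 Å too short. On the place of the saddle point along the path, the blind forecast that the transition state would be central holds: the transition state is central.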